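What could the forecaster see, and what stayed hidden from it? It had the structures, the bonds that change and the level of the calculation. It had no number of any kind: no energy, no distance, no bond order. The drawing it worked from is this: `C[SiH:3](C)[CH2:8][C:6](c1ccc(C(F)F)cc1)=[O:1]>>C[SiH:3](C)[O:1][C:6](c1ccc(C(F)F)cc1)=[CH2:8]`.

As drawn, from left to right, this step is a 1,3-shift of a silyl group from carbon to oxygen.

What can be read from that drawing alone? On the left, Si3 carries two methyl groups, a hydrogen and the methylene carbon C8. C8 is joined to C6, and C6 carries O1 and an aryl ring with a difluoromethyl group. On the right, Si3 sits on O1 and C8 is a methylene end. Si3-C8 breaks and Si3-O1 forms, while C8-C6 rises to a double bond and C6-O1 drops to a single bond.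

From here on, the drawing gives only reasoning. The forecaster reasoned that Si3 would cross to O1 in one concerted move through a cyclic transition state holding Si3, C8, C6 and O1. It argued that Si3 would expand its coordination and would hold the departing C8 and the incoming O1 at once. The forecaster reasoned that the barrier should come from a balance between the cost of that ring and the help of the expanded silicon. It thought that trading a silicon-carbon bond for a stronger silicon-oxygen bond would carry the step downhill. The forecaster concluded that a shift of this kind should have its saddle point near the middle of the path. It expected Si3-C8 to be clearly stretched there and Si3-O1 to be still longer than a normal single bond.

Four things now have to be known: the two distances, the position of the saddle point and the height of the barrier. Take the breaking bond, whose stretch can only be judged from its starting length. The calculation begins with an Si3-C8 distance of 1.92 Å at the reactant end of the path. Next comes an Si3-C8 distance of 2.28 Å at the transition state: the forecast of 2.22 Å for Si3-C8 came out 0.06 Å too short, which counts as a hit.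

And the forming bond? Its yardstick lies at the far end, where the optimised structure has an Si3-O1 distance of 1.70 Å at the product end of the path. On the way there stands an Si3-O1 distance of 1.96 Å at the transition state. The forecast of 2.05 Å for Si3-O1 came out 0.09 Å too long, which counts as a hit.

Distances on their own leave a question open: how far has each bond come in its change? For this question, charges are IAO charges and bond orders are Wiberg bond orders in the IAO basis, at B3LYP-D3(BJ)/def2-SVP. The saddle point shows Si3-O1 with a bond order of 0.41 at the transition state and Si3-C8 with a bond order of 0.38. Beside them stand C8-C6 with a bond order of 1.37 and C6-O1 with a bond order of 1.33. Measured against the two ends, Si3-O1 has made 53% of its change in bond order, and Si3-C8 has made 55% of its change in bond order. On average the two forming and breaking bonds stand at 54% of their change in bond order. The blind forecast that the transition state would be central holds: the saddle point is central.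

What happens to the charges on the atoms that move? Each one needs its partner value from the start of the path, or it says little. For Si3 the computed values are a charge of 0.97 e on Si3 at the reactant end of the path and a charge of 1.07 e on Si3 at the transition state. O1 carries a charge of -0.43 e on O1 at the reactant end of the path and a charge of -0.53 e on O1 at the transition state. C8 has a charge of -0.56 e on C8 at the reactant end of the path and a charge of -0.52 e on C8 at the transition state.

Two energies are still missing: how the two ends of the path compare, and how high the saddle point stands. Energies are given in free energy (harmonic, 1 M) at ωB97M-V/def2-TZVP//B3LYP-D3(BJ)/def2-SVP in the gas phase, unless something else is named, and a barrier is counted from the minimum at the reactant end of the path. The step comes out with a reaction energy in free energy (harmonic, 1 M) between the minima at the two ends of the path at ωB97M-V/def2-TZVP//B3LYP-D3(BJ)/def2-SVP in the gas phase that comes to -8.6 kcal/mol. For the height of the climb, the answer is a barrier of 28.1 kcal/mol in free energy (harmonic, 1 M) above the minimum at the reactant end of the path at ωB97M-V/def2-TZVP//B3LYP-D3(BJ)/def2-SVP in the gas phase. The blind forecast of 28.0 kcal/mol for the barrier in free energy (harmonic, 1 M) above the minimum at the reactant end of the path at ωB97M-V/def2-TZVP//B3LYP-D3(BJ)/def2-SVP in the gas phase came out 0.1 kcal/mol too low, which counts as a hit.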